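`C/[CH:9]=[CH:1]\Cl.C[C:3](=[O:6])[O:8][OH:4]>>C[C@H:9]1[C@@H:1](Cl)[O:4]1.C[C:3]([OH:6])=[O:8]`

On the reactant side stand two molecules. One is an alkene with a methyl group on one carbon of the double bond and a chlorine on the other. Its partner is a peracid, an acetyl group joined through two oxygens to a hydrogen. As drawn, C9-O4, C1-O4 and H4-O6 form, while O4-H4 and O4-O8 break. The products are a chlorinated epoxide and acetic acid.

In the calculation each end of the path is one complex in which the molecules lie side by side.

Bond by bond, the Wiberg order (IAO basis, at B3LYP-D3(BJ)/def2-SVP) at the reactant end of the path, then at the transition state, then at the product end: C9-O4 0.01, 0.37, 0.88; C1-O4 0.01, 0.26, 0.95; H4-O6 0.06, 0.17, 0.73; O4-H4 0.78, 0.69, 0.12; O4-O8 0.97, 0.49, 0.00; O8-C3 1.10, 1.33, 1.73; C9-C1 1.87, 1.45, 0.98; C3-O6 1.74, 1.57, 1.15.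

O4-O8 is the link between the two peracid oxygens, and O4-H4 holds the hydrogen on the outer one. At the saddle point, of the bonds that form or break, O4-O8, which breaks, has come furthest at the transition state, 50% of its change in bond order, and O4-H4, which breaks, least, 13%.

Again reactant end, transition state, product end of the path: the named atoms' IAO charges, at B3LYP-D3(BJ)/def2-SVP, in e: C9 -0.13, -0.01, 0.08; C1 -0.17, -0.10, 0.07; O4 -0.33, -0.37, -0.38; H4 0.35, 0.34, 0.34; O8 -0.15, -0.34, -0.50; C3 0.52, 0.52, 0.53; O6 -0.46, -0.51, -0.48.

O8 is the inner oxygen of the peracid, bonded to the acetyl carbon C3 and to O4. The computed charges show that on the way to the transition state O8 has become more negative by 0.19 e: the largest such shift among the named atoms.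

C9 is the alkene carbon that carries the methyl group, next to the chlorine-bearing C1. Here, among the named atoms C9 has become more positive by 0.12 e on the way to the transition state, more than any other.

Of the whole shift in charge on the named atoms about half lies before the transition state.

Reactant end of the path, transition state, product end: in that order, the sum of the Wiberg orders of the changing bonds that end at one atom: O8 (O4-O8 and O8-C3): 2.07, 1.82, 1.73, the transition state's neither the lowest nor the highest of the three by as much as 0.10; C9 (C9-O4 and C9-C1): 1.88, 1.82, 1.86, all three within 0.10 of each other.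

For the transfer of O4 from the peracid to the alkene carbons the calculation gives a barrier of 26.2 kcal/mol in electronic energy above the separated molecules at ωB97M-V/def2-TZVP//B3LYP-D3(BJ)/def2-SVP in the gas phase.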